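Which atoms of these two molecules join up, and what does the product look like?

Let's go through the drawing slowly, with every reacting atom labelled: `C[c:3]1[n:5][cH:1][cH:11][n:7][n:10]1.CC/[CH:4]=[CH:6]/[N+](=O)[O-]>>CC[C@H:4]1[C@@H:11]2[CH:1]=[N:5][C@@:3](C)([N:10]=[N:7]2)[C@@H:6]1[N+](=O)[O-]`.

The step drawn here, read from left to right, is a Diels-Alder reaction of an azine with an alkene or allene.

Begin with what the reacting atoms carry. On the ring, C3 bears the methyl group and C11 bears a hydrogen. On the open-chain partner, C4 bears the ethyl group and a hydrogen, and C6 bears the nitro group and a hydrogen. The ring molecule is a methyl triazine, a six-membered ring with nitrogen at N5, N7 and N10. The other molecule is a nitroalkene, a chain of four carbons with the nitro group on its end carbon.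

Now look at how they connect. C3 and C11 lie opposite each other in the ring, with two ring atoms on each path between them. Two bonds form: C3-C6 and C11-C4. The product is one bicyclic molecule with C3 and C11 as its bridgeheads, joined by three bridges of two atoms each: N5 and C1, N10 and N7, C6 and C4.

The drawing loses no connection between atoms; what changes among the old bonds is their order. N5-C1 and N10-N7 each rise to a double bond. C3-N5, C3-N10, N7-C11 and C1-C11 each drop to a single bond, and C6-C4 drops to a single bond as well. In the product, C3, C4, C6 and C11 are all drawn as stereocentres.

In this class two molecules become one; geometries, harmonic frequencies and energies are all computed at B3LYP-D3(BJ)/def2-SVP in the gas phase; each reaction energy is the difference between the separate, relaxed molecules of the two sides: what the product side has, less what the reactant side has; each species counts as an ideal gas at 1 atm, 298.15 K. This step has an electronic reaction energy of -12.2 kcal/mol; in free energy it stands at 6.6 kcal/mol: a correction of +18.8 kcal/mol. The entropy term alone comes to +16.0 kcal/mol: the product is one molecule where two moved and turned freely, and that motion is now vibration; the remaining +2.8 kcal/mol of the correction comes from zero-point energy and thermal enthalpy. Taking every class together, over 22,021 computed steps in which two molecules become one, none larger than 28 non-hydrogen atoms, +18.1 kcal/mol is the median correction, and from +16.1 kcal/mol to +19.7 kcal/mol lie four in five; where no class is known, add 18.1 kcal/mol to the electronic reaction energy and keep a margin of 2.0 kcal/mol. The margin is too narrow for some kinds of joining, though, whose correction is only about 15 kcal/mol. Set apart as this class, 586 counted steps show a median correction of +18.7 kcal/mol, with +17.4 kcal/mol to +20.2 kcal/mol for four in five; this step's own correction lies inside that range. Knowing the class sharpens the estimate: add 18.7 kcal/mol to the electronic reaction energy of a further step to reach the one in free energy, margin 1.5 kcal/mol, as far as that range reaches from the median; such a margin covers the correction alone and says nothing of how accurate either reaction energy is. Here the rule by the count of molecules yields 5.9 kcal/mol and the calculation 6.6 kcal/mol: a gap of 0.7 kcal/mol, inside that rule's margin of 2.0 kcal/mol. The class's rule yields -12.2 kcal/mol plus 18.7 kcal/mol, that is 6.5 kcal/mol, and leaves 0.1 kcal/mol to the computed 6.6 kcal/mol: inside the class's margin of 1.5 kcal/mol; of the two the class's rule lands nearer.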